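`C[C:3](=[S:5])[O:8][c:7]1ccc(C2CC2)cc1>>C[C:3]([S:5][c:7]1ccc(C2CC2)cc1)=[O:8]`

`C[C:3](=[S:5])[O:8][c:7]1ccc(-c2cccc(C#N)c2)cc1>>C[C:3]([S:5][c:7]1ccc(-c2cccc(C#N)c2)cc1)=[O:8]`

The two reactions drawn here belong to one class: read from left to right, each is a 1,3 shift of an aryl group from oxygen to sulfur in O-aryl thiono compounds.

The single change between the two structures is the substituent on the aryl ring: the cyclopropyl member carries a cyclopropyl group, a three-membered carbon ring, and the 3-cyanophenyl member carries a second benzene ring bearing a cyano group meta to the bond that joins the two rings. Each reactant is a thiono ester of acetic acid: C3 bears a methyl group, a double bond to S5 and a single bond to O8, and O8 is bonded to C7, a carbon of the benzene ring. The reacting atoms carry the same labels in both members. C7-S5 forms and C7-O8 breaks, O8-C3 rises to a double bond, and C3-S5 drops to a single bond. The varied group stands on the ring carbon para to C7, three ring bonds from it. It sits neither on an atom that gains or loses a bond nor on a neighbour of one; the two ring carbons next to C7 carry hydrogen. In the 3-cyanophenyl member, the cyano group stands on the second ring, outside the ring that holds C7. Each product is a thioester of acetic acid: C3 bears the methyl group, a double bond to O8 and a single bond to S5, and S5 is bonded to C7. The para substituent stands unchanged in each product.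

No structure is optimised anew in the solvent model: the geometries are the gas-phase ones; either member's barrier starts from the reactant at its lowest located minimum; at 1.0 kcal/mol or less a gap counts as too close to call; the kind of energy and the level stay the same throughout: electronic energy, at B3LYP-D3(BJ)/def2-SVP. In the gas phase one finds a barrier of 42.7 kcal/mol for the cyclopropyl member and of 41.1 kcal/mol for the 3-cyanophenyl member: the two lie 1.6 kcal/mol apart, and the 3-cyanophenyl member has the lower barrier. The cyclopropyl member's barrier stands at 42.7 kcal/mol and the 3-cyanophenyl member's at 41.1 kcal/mol in a conductor-like polarizable continuum model of toluene; between the two lies a gap of 1.6 kcal/mol, the 3-cyanophenyl member being the lower. The change from the gas phase to the conductor-like model of toluene moves the cyclopropyl member's barrier by 0.0 kcal/mol and the 3-cyanophenyl member's by 0.0 kcal/mol: taken as the 3-cyanophenyl member's barrier less the cyclopropyl member's, the gap is -1.6 kcal/mol before the change and after, the same to the tenth. Among 43 counted pairs that 48 reactions of the class form, by size, the median move is 0.1 kcal/mol for a barrier and 0.1 kcal/mol for a gap, and eight gaps of ten move by 0.2 kcal/mol or less; counted over the 13 pairs whose gap is called in the gas phase: the same order in the conductor-like model of toluene in 13, the other order in none, too close to call in none; this pair is among those counted. Should a further pair of this class come up, what the gap is in the gas phase serves as the estimate in the conductor-like model of toluene, and eight of ten stay within 0.2 kcal/mol of that; the barriers themselves move no further in this class: 0.1 kcal/mol in the median against 0.1 kcal/mol; none of these numbers says how accurate the continuum model is. This pair's gap moves by 0.0 kcal/mol, within the allowance of 0.2 kcal/mol; the 3-cyanophenyl member has the lower barrier in the gas phase and in the conductor-like model of toluene alike: the order holds.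

How often such an estimate holds was counted on some computed cases of the class; for further cases it may hold less often.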